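An acetyl group and two methyl groups sit on the three nitrogens of `CC(=O)[N-:7]/[N+:6](C)=[N:8]/C`, and a methyl group and a hydrogen sit on each alkene carbon of `C/[CH:2]=[CH:1]/C`; the product as drawn is `CC(=O)[N:7]1[N:6](C)[N:8](C)[C@@H:2](C)[C@@H:1]1C`.

The step drawn here, read from left to right, is a 1,3-dipolar cycloaddition of an azimine to an alkene.

In the azimine the nitrogens form the chain N7, N6, N8. N7, at one end, carries the acetyl group and a formal negative charge. N6, in the middle, carries a methyl group and a formal positive charge, and a drawn double bond joins it to N8, which carries the other methyl group at the far end of the chain. In the alkene, a double bond joins C1 and C2, and the two methyl groups are drawn trans across it. The ends of the chain meet the alkene carbons: N8-C2 forms and N7-C1 forms in the same step. N8-N6 drops to a single bond, C2-C1 drops to a single bond, and the formal charges on N7 and N6 are gone. New in the product is a five-membered ring of N7, N6, N8, C2 and C1, and C1 and C2 are now stereocentres, each bearing a nitrogen, a methyl group and a hydrogen.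

Both barriers count from the separated molecules, at B3LYP-D3(BJ)/def2-SVP in the gas phase, with geometries and harmonic frequencies of that level; in this class two molecules meet at the saddle point. To the electronic barrier is added the change in zero-point energy, the energy that a molecule's vibrations keep even at absolute zero. +1.7 kcal/mol: that is the correction of this step, whose barrier is 3.9 kcal/mol in electronic energy and 5.6 kcal/mol with zero-point energy. Over 198 counted steps of the class: a median correction of +1.6 kcal/mol, +1.2 kcal/mol to +2.0 kcal/mol for four in five; this step's correction lies inside that range. For a further step of the class: its electronic barrier plus 1.6 kcal/mol, margin 0.4 kcal/mol: enough in at least four of five counted steps. This step's own sum, 5.5 kcal/mol, misses the computed 5.6 kcal/mol by 0.1 kcal/mol: inside the margin. B3LYP-D3(BJ)/def2-SVP puts this step's electronic barrier too low: on the same geometries ωB97M-V/def2-TZVP gives 11.0 kcal/mol.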